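The forecaster could see the structures, the bonds that change, the level and the medium; it could see no number of the calculation. The step as drawn is `C[C:1]([O:3][C@H:7](c1cccc(F)c1)[CH:9]=[CH2:2])=[CH2:4]>>C[C:1](=[O:3])[CH2:4][CH2:2]/[CH:9]=[CH:7]/c1cccc(F)c1`.

What do the structures show? In the reactant, C1 carries a methyl group, a double bond to C4 and a single bond to O3. O3 leads on to C7, a stereocentre that bears a fluorophenyl ring and C9, and C9 is double-bonded to C2. The atoms C4, C1, O3, C7, C9 and C2 make one open chain of six atoms, and its two ends are the carbons that join. C4-C2 forms and O3-C7 breaks. C1-O3 rises to a double bond, the carbonyl of the product, and C7-C9 rises to a double bond, drawn trans, with the ring on C7. C4-C1 and C9-C2 each drop to a single bond.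

As drawn, from left to right, this step is a Claisen-type [3,3]-sigmatropic rearrangement of an allyl vinyl or allyl aryl ether, sulfide or amine.

What could one read from these structures about the barrier and the geometry? The forecaster reasoned that the methyl group on C1 would help the developing carbonyl at C1 and O3 and would lower the barrier. The forecaster reasoned that the fluoroaryl ring would spread out the partial positive or radical character building at C7. The forecaster expected this to lower the barrier as well. It reasoned that O3-C7 would stretch further and C4-C2 would stay longer than in the parent case. The boat form of the ring should pay a price from eclipsing and from poorer overlap of the termini. The forecaster concluded that these effects would leave one figure for the barrier and one length each for C4-C2 and O3-C7. The forecaster concluded that the transition state would be central.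

Which distance does the forming bond reach? The new carbon-carbon bond stands in the calculation as C4-C2 at 1.53 Å at the product end of the path. The optimised transition state has C4-C2 at 2.60 Å at the transition state. The forecast of 2.35 Å for C4-C2 turned out 0.25 Å too short.

And the bond that breaks? The carbon-oxygen bond starts as O3-C7 at 1.42 Å at the reactant end of the path. The saddle-point geometry from the calculation holds O3-C7 at 1.99 Å at the transition state. The forecast of 2.05 Å for O3-C7 turned out 0.06 Å too long, which counts as a hit.

How far along the path does the transition state stand? By bond order is meant the Wiberg bond order in the IAO basis, by charge the IAO charge, at B3LYP-D3(BJ)/def2-SVP. The two bonds of the drawing that form and break appear there as C4-C2 with a bond order of 0.21 at the transition state and O3-C7 with a bond order of 0.38. C4-C2 has made 21% of its change in bond order, and O3-C7 has made 59% of its change in bond order. The two forming and breaking bonds have made 40% of their change in bond order on average, with a synchronicity of 0.53 at the transition state. The blind forecast that the transition state would be central holds: the saddle point is central.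

What of the bonds that stay in place and change their order? The two that end up drawn double appear at the saddle point in the calculation as C1-O3 with a bond order of 1.35 at the transition state and C7-C9 with a bond order of 1.30. The two drawn double in the reactant stand beside them as C4-C1 with a bond order of 1.53 and C9-C2 with a bond order of 1.64.

In what sequence do the forming and the breaking bond move? Along the path C4-C2 lags behind O3-C7, and along the path the bonds change in one stage.

What remains is the energy. Energies are given in electronic energy at ωB97M-V/def2-TZVP//B3LYP-D3(BJ)/def2-SVP in the gas phase and a barrier is counted from the minimum at the reactant end of the path, unless something else is named. The transition state computed for this step is a boat. The step as a whole comes with a reaction energy of -22.8 kcal/mol in electronic energy between the minima at the two ends of the path at ωB97M-V/def2-TZVP//B3LYP-D3(BJ)/def2-SVP in the gas phase. The climb comes out as a barrier of 32.7 kcal/mol in electronic energy above the minimum at the reactant end of the path at ωB97M-V/def2-TZVP//B3LYP-D3(BJ)/def2-SVP in the gas phase. The blind forecast of 28.0 kcal/mol for the barrier in electronic energy above the minimum at the reactant end of the path at ωB97M-V/def2-TZVP//B3LYP-D3(BJ)/def2-SVP in the gas phase turned out 4.7 kcal/mol too low.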